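The drawn structures are `CCCN(CC1CC1)c1cc([C@H](c2c(C)cc(C)cc2C)[OH:8])nc(C)n1.CN(C)c1cc[n+:9]([C:6](C)=O)cc1.CC(C)C(=O)[O-:2]>>CCCN(CC1CC1)c1cc([C@H](c2c(C)cc(C)cc2C)[O:8][C:6](C)=O)nc(C)n1.CC(C)C(=O)[OH:2].CN(C)c1cc[n:9]cc1`. On the left stand the substrate, the acetyl dimethylaminopyridinium and the isobutyrate. The drawing shows an acyl transfer from an acyl pyridinium ion to an alcohol, with a carboxylate taking the proton. In the substrate, O8 carries H8 and sits on a carbon that also bears a pyrimidine ring and a benzene ring with three methyl groups. In the acetyl dimethylaminopyridinium, the acetyl carbon C6 is bonded to the ring nitrogen N9, which carries the formal positive charge. The isobutyrate carries a formal negative charge. The new bonds are O8-C6 and H8-O2; C6-N9 and O8-H8 break. On the right, the substrate's oxygen carries the acetyl group, the isobutyrate has become the neutral acid, and the neutral pyridine stands alone.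

The forecaster was shown the drawings, the changing bonds, the method and the questions, but no number. The forecaster pictured the isobutyrate and the cation as a tight ion pair. The forecaster reasoned that neutralising the charges and the electrophilic acetyl carbon would keep the intrinsic barrier down. Against that, the forecaster argued that the carboxylate would need to keep its contact with the hydroxyl group while O8 reached C6. The forecaster thought that the mesityl ring and the substituted pyrimidine would hamper approach to C6 and raise the barrier somewhat. The forecaster reasoned that a neutral alcohol oxygen would be a poor nucleophile. The forecaster argued that positive charge developing on O8 would make H8 very acidic. The forecaster concluded that H8 should sit mainly on the carboxylate at the saddle point. The forecaster reasoned that an exothermic step should give a somewhat early heavy-atom transition state. The forecaster expected a clear bonding distance for O8-C6, longer than in a tetrahedral intermediate.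

A neural network potential named OrbMol v2 supplied coordinates and energies. The potential imitates ωB97M-V with def2-TZVPD. A small network taught on related steps at the potential's target DFT level corrected the electronic energies. The scale is gas-phase electronic energy, from the reactant-side minimum; at the reactant end the molecules lie together as a single complex. The overall step comes out at a reaction energy of -14.0 kcal/mol from start to end of the path, where the products stay together as one complex. The climb shows a 12.2 kcal/mol barrier, and the blind forecast of 13.0 kcal/mol for the barrier was 0.8 kcal/mol too high. Only one starting conformer and arrangement of the partners was followed.

Wiberg bond orders were taken from GFN2-xTB. The bonds that break measure C6-N9 at 1.45 Å at the path's reactant end and O8-H8 at 1.00 Å at the reactant end of the path. The optimised structure of the saddle point region has C6-N9 of length 1.54 Å at the saddle point and a C6-N9 bond order of 0.81. The same structure has O8-H8 at 1.21 Å in the transition state and an O8-H8 bond order of 0.40. The acetyl carbon's contact with the alcohol oxygen comes next: the computed geometry has an O8-C6 length of 1.95 Å at the transition state, and the guess of 1.75 Å for O8-C6 ended up 0.20 Å too short. That contact carries an O8-C6 bond order of 0.34, and the ester has O8-C6 measuring 1.37 Å at the path's end. The acid on the right has an H8-O2 distance of 0.98 Å at the end of the path. The proton's contact with the carboxylate shows an H8-O2 bond order of 0.43 at the transition state and H8-O2 at 1.20 Å in the transition state. The forecast of 1.10 Å for H8-O2 proved 0.10 Å too short. Zero-point energy is not part of the electronic energies, and a hydrogen moves in this step. The path ends with the pyridine off the carbon, and a shallow adduct in between cannot be ruled out at the reference level.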